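`C[O:8][C:5](C)(C)[CH:9](N)[N:1](C)O`

How do O8 and N1 change places between C5 and C9 in this molecule?

Let us take it slowly and stand at the reactant end of the path, with the reaction as drawn: `C[O:8][C:5](C)(C)[CH:9](N)[N:1](C)O>>C[O:8][CH:9](N)[C:5](C)(C)[N:1](C)O`.

Read the left side atom by atom. C5 carries two methyl groups and O8, and O8 carries a methyl group of its own. C5 is also bonded to C9. C9 carries one hydrogen, an amino group and N1. N1 carries a methyl group and a hydroxyl group.

Now read the right side in the same way. O8 is bonded to C9, and N1 is bonded to C5. The amino group is still on C9, the two methyl groups are still on C5, and the carbon-carbon bond between these two atoms appears on both sides. Neither side shows a formal charge, and every hydrogen keeps its partner.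

So four bonds change, and you can list them from the drawings alone. C5-O8 breaks and C9-N1 breaks. C5-N1 forms and C9-O8 forms. At the transition state the reacting atoms form a ring of four atoms, namely C5, O8, C9 and N1.

Three things are open at this stage: where the transition state lies, how high it stands, and whether the four bonds change together or one after the other.

We need two conventions for the walk along the path. What follows is electronic energy at B3LYP-D3(BJ)/def2-SVP in the gas phase wherever nothing else is named, with each barrier counted from the minimum at the reactant end of the path. For the bonds, by bond order is meant the Wiberg bond order in the IAO basis, by charge the IAO charge.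

Look at all four atom pairs at once, C5-O8 and C9-N1 beside C5-N1 and C9-O8. At 1% of the stretch of the path in which the bonds change the electronic energy at B3LYP-D3(BJ)/def2-SVP in the gas phase is 17.7 kcal/mol above the minimum at the reactant end of the path, with C5-N1 at 2.53 Å (bond order 0.01), C9-O8 at 2.38 Å (0.03), C5-O8 at 1.46 Å (0.92), C9-N1 at 1.80 Å (0.77).

Where does the transition state lie? The transition state lies at 48% of the stretch of the path in which the bonds change. Judged by how far the bond changes have come at the transition state, 49% on average (under 40% early, over 60% late), the transition state is central; the per cent of the stretch says where it lies on the way, which is another measure.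

How high is the climb to it? In the calculation it comes out as a 73.3 kcal/mol barrier in electronic energy above the minimum at the reactant end of the path at B3LYP-D3(BJ)/def2-SVP in the gas phase. Beside it stands an 84.0 kcal/mol barrier in electronic energy above the minimum at the reactant end of the path at ωB97M-V/def2-TZVP//B3LYP-D3(BJ)/def2-SVP in the gas phase. As for the profile as a whole, the path has a single stage.

Now turn to the far side of the transition state, and keep your eye on C5-N1 and C9-O8. At 73% of the stretch of the path in which the bonds change the electronic energy at B3LYP-D3(BJ)/def2-SVP in the gas phase is 52.4 kcal/mol above the minimum at the reactant end of the path, with C5-N1 at 1.92 Å (bond order 0.69), C9-O8 at 1.91 Å (0.53), C5-O8 at 2.28 Å (0.05), C9-N1 at 2.56 Å (0.02). At 73% of that stretch the path is not yet at its end: the energy there lies 51.2 kcal/mol above the minimum at the product end of the path. The calculation gives a 1.2 kcal/mol reaction energy in electronic energy between the minima at the two ends of the path at B3LYP-D3(BJ)/def2-SVP in the gas phase.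

Do the bonds change together or one after the other? Along the path C9-N1 changes before C9-O8. Along the path C5-O8 changes before C9-O8, and along the path C5-N1 lags behind C9-N1.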